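On seeing `c1(Nc2cccc(c2)C(F)(F)F)c(-c2nn[c:3]([O-:5])s2)cccc1.[CH3:4][Cl:1]>>c1c(cccc1Nc1c(-c2nn[c:3]([O:5][CH3:4])s2)cccc1)C(F)(F)F.[Cl-:1]`, the forecaster thought of an attack by O5 on the rear of C4 with chloride leaving. What happens here is an SN2 attack on an alkyl halide by an aryloxide. What can be read off the drawing before anything is computed? O5 carries the formal negative charge and is bonded to C3 of a five-membered ring holding two nitrogens and one sulfur. C4 is the methyl carbon, bonded to Cl1. Two bonds change as drawn: O5-C4 forms and C4-Cl1 breaks.

How hard should that be? The forecaster judged this oxygen a weak nucleophile. It reasoned that the charge on O5 would be spread through C3 into the ring nitrogens. The forecaster argued that the sulfur-containing ring should stabilise that charge further. O5 should then behave more like a carboxylate or an acidic phenoxide than an alkoxide. The forecaster reasoned that bonding to C4 would require charge to be localised on O5 at an energetic cost. It expected contacts between the methyl hydrogens and the anion to add to the climb.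

And how far should each bond have changed at the transition state? The forecaster reasoned that chloride and the starting anion would both be well stabilised. It expected only a modest release of energy. The forecaster pictured a roughly central transition state. It expected C4-Cl1 to be stretched and O5-C4 to remain well beyond its final length.

Three quantities therefore need checking: the barrier and the two lengths at the transition state. What stands behind the numbers that answer them?

Both geometries and energies are those of OrbMol v2 (a neural network potential). For everything below, gas-phase electronic energy is meant, counted from the complex of the two partners, save where noted.

How high is the climb? The computation finds a barrier of 23.6 kcal/mol. The blind guess of 19.0 kcal/mol for the barrier was 4.6 kcal/mol too low. The path began from a single initial conformer.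

What does the transition state look like at C4? The optimised structure has an angle O5-C4-Cl1 of 175° in the transition state. How much bonding is present around that carbon, and what of the bond between O5 and C3? GFN2-xTB provided the Wiberg bond orders and the charges. The saddle point carries an O5-C4 bond order of 0.46 at the saddle point, a C4-Cl1 bond order of 0.40 and an O5-C3 bond order of 1.39.

Now the lengths themselves. How long is C4-Cl1 in the reactant, and how long at the transition state? The reactant has C4-Cl1 measuring 1.81 Å in the path's first minimum, and the saddle point has C4-Cl1 at 2.40 Å at the saddle point. The guess of 2.17 Å for C4-Cl1 proved 0.23 Å too short.

What remains is O5-C4. The product has O5-C4 measuring 1.47 Å at the product end, and the saddle point has O5-C4 measuring 1.87 Å at the transition state. The forecast of 1.96 Å for O5-C4 lay 0.09 Å too long. The potential stands in for ωB97M-V/def2-TZVPD.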